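Which bonds have to be made and broken in `O=C1CC[N+:7](=[CH2:4])[N-:8]1.COC(=O)C[C:5]#[CH:2]>>COC(=O)C[C:5]1=[CH:2][CH2:4][N:7]2CCC(=O)[N:8]21`?

The step drawn here, read from left to right, is a 1,3-dipolar cycloaddition of an azomethine imine to an alkyne.

Two new bonds are needed, C4-C2 and N8-C5. Nothing is cut outright: C4-N7, a double bond on the left, drops to a single bond, and C2-C5, a triple bond on the left, drops to a double bond.

Now the molecules themselves. The azomethine imine is a five-membered cyclic amide. Its ring holds a carbonyl carbon, two methylene carbons and two adjacent nitrogens. N7 carries the formal positive charge and the exocyclic methylene carbon C4, while N8 carries the formal negative charge and is bonded to the carbonyl carbon. The alkyne is terminal: C2 bears one hydrogen, and C5 bears a methylene group attached to a methyl ester group.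

The product holds two five-membered rings that share the nitrogen-nitrogen bond. In the new ring, C5 and C2 are the alkene carbons, and C4 is a methylene carbon between C2 and N7. N8 is bonded to the carbonyl carbon, N7 and C5. Each nitrogen now has three single bonds and carries no formal charge.

A reaction energy is the difference between the separate, relaxed molecules of the two sides; electronic energies in the gas phase are used throughout; the geometries come from B3LYP-D3(BJ)/def2-SVP and stay the same at both levels.

At B3LYP-D3(BJ)/def2-SVP this step's reaction energy is -65.3 kcal/mol; at ωB97M-V/def2-TZVP it is -62.9 kcal/mol: a shift of +2.4 kcal/mol.

Over 137 counted steps of this class, the same change of level shifts the reaction energy by +1.7 kcal/mol in the median, by +0.7 kcal/mol to +2.8 kcal/mol in eight of ten; this step is among those counted and lies inside that span.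

As to a further step of the class, the reaction energy at ωB97M-V/def2-TZVP is estimated as the one at B3LYP-D3(BJ)/def2-SVP plus 1.7 kcal/mol, give or take 1.1 kcal/mol (how far the span above reaches from its median); the margin tells how well the one level can stand in for the other in this class, not how accurate either is.

This step by the rule: -65.3 kcal/mol plus 1.7 kcal/mol comes to -63.6 kcal/mol; at ωB97M-V/def2-TZVP the calculation gives -62.9 kcal/mol; 0.7 kcal/mol apart, inside the margin.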